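Start with what sits around the reacting atoms in `C[N:9]([CH2:3][CH:5]=[CH2:2])[C:7](c1cccnc1)=[CH2:4]`. N9 carries a methyl group, the allyl chain C3, C5, C2, and the vinyl carbon C7. C7 in turn bears a pyridyl ring and the methylene end C4. In the product `C/[N:9]=[C:7](/c1cccnc1)[CH2:4][CH2:2][CH:5]=[CH2:3]` the allyl chain hangs on C4 through C2, and N9 keeps only its methyl group and C7. The bookkeeping is quickly done. C4-C2 forms and N9-C3 breaks. C7-N9 rises to a double bond while C4-C7 drops to a single bond. Within the allyl chain, C3-C5 rises to a double bond and C5-C2 drops to a single bond. The six reacting atoms form a ring at the transition state, in the chair shape.

What would one expect from the drawing alone? The forecaster reasoned that a weak carbon-nitrogen single bond and an enamine double bond are traded for a stronger carbon-carbon single bond and an imine double bond. It reasoned that the pyridyl ring would then stand in conjugation with the new imine, so the step should release energy clearly. The forecaster thought that the ring helps both sides about equally. For the climb, the forecaster argued that the nitrogen lone pair should feed into the region of the breaking bond. It thought that the pyridyl-bearing carbon would take on a radical-like character at the saddle point, which should ease the passage somewhat.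

Now to the numbers, with the convention set down once: energies are given in electronic energy at ωB97M-V/def2-TZVP//B3LYP-D3(BJ)/def2-SVP in the gas phase, unless something else is named, and a barrier is counted from the reactant at its lowest located minimum. For this saddle point the calculation finds a barrier of 37.2 kcal/mol in electronic energy above the reactant at its lowest located minimum at ωB97M-V/def2-TZVP//B3LYP-D3(BJ)/def2-SVP in the gas phase. On the height of the climb, the blind forecast of 28.0 kcal/mol for the barrier in electronic energy above the reactant at its lowest located minimum at ωB97M-V/def2-TZVP//B3LYP-D3(BJ)/def2-SVP in the gas phase was 9.2 kcal/mol too low. The energy balance of the two sides comes out as a -6.8 kcal/mol reaction energy in electronic energy between the separate, relaxed molecules of the two sides at ωB97M-V/def2-TZVP//B3LYP-D3(BJ)/def2-SVP in the gas phase. The blind forecast of -16.0 kcal/mol for the reaction energy in electronic energy between the separate, relaxed molecules of the two sides at ωB97M-V/def2-TZVP//B3LYP-D3(BJ)/def2-SVP in the gas phase was 9.2 kcal/mol too low.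

The same saddle point can be quoted in other kinds of energy. Zero-point energy is the vibrational energy that a molecule keeps even in its lowest vibrational state. Once it is included, going from electronic energy to electronic energy with zero-point energy at B3LYP-D3(BJ)/def2-SVP in the gas phase moves the barrier, counted from the reactant at its lowest located minimum, by 0.9 kcal/mol, which counts as about the same. The next kind is the enthalpy: going from electronic energy to enthalpy at B3LYP-D3(BJ)/def2-SVP in the gas phase lowers the barrier, counted from the reactant at its lowest located minimum, by 1.5 kcal/mol. With the free energy one arrives at a barrier of 37.6 kcal/mol in free energy (harmonic, 1 atm) above the reactant at its lowest located minimum at ωB97M-V/def2-TZVP//B3LYP-D3(BJ)/def2-SVP in the gas phase. The low modes can also be treated after Grimme, and then going from electronic energy to free energy (low modes after Grimme, 1 atm) at B3LYP-D3(BJ)/def2-SVP in the gas phase moves the barrier, counted from the reactant at its lowest located minimum, by 0.1 kcal/mol, which counts as about the same. With the other standard state, the computed value is a barrier of 37.6 kcal/mol in free energy (harmonic, 1 M) above the reactant at its lowest located minimum at ωB97M-V/def2-TZVP//B3LYP-D3(BJ)/def2-SVP in the gas phase.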